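Here is the step: `COc1cccc([C:7](=[O:2])[SiH3:6])c1>>COc1cccc([C:7][O:2][SiH3:6])c1`. How high is its barrier, and what does its transition state look like?

The forecaster pictured Si6 bridging C7 and O2 at the transition state. Before we follow that thought, let us read the drawing slowly. On the left, C7 carries the ring with its methoxy group, a double bond to O2, and the silyl group through Si6. On the right, C7 keeps the ring and O2 and nothing else, and Si6 now sits on O2. So the Si6-C7 bond breaks, the Si6-O2 bond forms, and C7-O2 drops to a single bond. As drawn, from left to right, this step is a 1,2-shift of silicon from carbon to oxygen in an acylsilane.

Now follow the forecaster's line of thought. The forecaster reasoned that a carbonyl group and a silicon-carbon bond would be given up for a divalent carbon and a silicon-oxygen bond, and that the step would be uphill. The forecaster concluded that the transition state should be late, with silicon already largely transferred to oxygen. That picture would leave Si6-C7 well stretched. It would also leave Si6-O2 fairly short and close to its final value. On the height of the climb, the forecaster argued that the carbonyl pi bond would have to be disrupted. It reasoned that the ease of silicon bridging should moderate that cost.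

Now let us go to the calculation and take one item at a time, beginning with the geometry. At the top of the path sits a saddle point with a single imaginary frequency of 108i cm-1. Of the stretching of the two forming and breaking bonds in the imaginary mode, Si6-C7 makes up 78%. Look next at the bond that breaks. The path opens with Si6-C7 at 1.95 Å at the reactant end of the path, and the saddle point has Si6-C7 at 2.07 Å at the transition state. The forecast of 2.20 Å for Si6-C7 was 0.13 Å too long, which counts as a hit.

Turn now to the bond that forms. The path closes with Si6-O2 at 1.73 Å at the product end of the path, and the saddle point shows Si6-O2 at 1.81 Å at the transition state. The forecast of 1.88 Å for Si6-O2 was 0.07 Å too long, which counts as a hit.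

Lengths are one view of the saddle point, and electrons give another. By bond order is meant the Wiberg bond order in the IAO basis, by charge the IAO charge, at B3LYP-D3(BJ)/def2-SVP. The three bonds in play show an Si6-O2 bond order of 0.48 at the transition state, an Si6-C7 bond order of 0.46 and a C7-O2 bond order of 1.50. Silicon starts with 0.54 e on Si6 at the reactant end of the path, and the saddle point puts 0.81 e on Si6 at the transition state there. Oxygen starts with -0.38 e on O2 at the reactant end of the path, and the saddle point puts -0.48 e on O2 at the transition state there.

So how far along the path is this structure? Si6-O2 stands at 67% of its change in bond order. Si6-C7 stands at 54% of its change in bond order. On average the two forming and breaking bonds stand at 60% of their change in bond order, and the structure has a synchronicity of 0.89 at the transition state. The blind forecast that the transition state would be late holds: the transition state is late.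

That leaves the height you asked about. What follows is free energy (low modes after Grimme, 1 M) at B3LYP-D3(BJ)/def2-TZVP on geometries from B3LYP-D3(BJ)/def2-SVP in the gas phase wherever nothing else is named, with each barrier counted from the reactant at its lowest located minimum. For the balance between the two sides, the step has a reaction energy in free energy (low modes after Grimme, 1 M) between the separate, relaxed molecules of the two sides at B3LYP-D3(BJ)/def2-TZVP//B3LYP-D3(BJ)/def2-SVP in the gas phase that comes to 30.1 kcal/mol. For the climb itself, the calculation gives a barrier of 32.7 kcal/mol in free energy (low modes after Grimme, 1 M) above the reactant at its lowest located minimum at B3LYP-D3(BJ)/def2-TZVP//B3LYP-D3(BJ)/def2-SVP in the gas phase. The blind forecast of 27.0 kcal/mol for the barrier in free energy (low modes after Grimme, 1 M) above the reactant at its lowest located minimum at B3LYP-D3(BJ)/def2-TZVP//B3LYP-D3(BJ)/def2-SVP in the gas phase was 5.7 kcal/mol too low.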